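Begin with the drawing, and look at what sits on the ring: `CC[C:6]1=[CH:2][C:1](=O)[C:5]1(C)C>>CC[C:6]([CH:2]=[C:1]=O)=[C:5](C)C`. On the left you see a four-membered ring made of C1, C2, C6 and C5. C1 carries the carbonyl oxygen. Its neighbour C5 carries two methyl groups, so that carbon bears no hydrogen. On the other side of C1 stands C2, which carries one hydrogen and a double bond to C6, and C6 carries the ethyl group. What is different on the right? The ring is gone. The oxygen still sits on C1, but C1 now stands in the middle of two cumulated double bonds, with C2 on one side and the oxygen on the other. The two methyl groups are still on C5, the ethyl group is still on C6, and C5 and C6 are now joined by a double bond.

So which bonds have to change? C1-C5 breaks. C1-C2 rises to a double bond, C6-C5 rises to a double bond, and C2-C6 drops to a single bond. The step drawn here, read from left to right, is an electrocyclic ring opening of a cyclobutenone to a vinylketene.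

What can you say with only these drawings in hand? The forecaster pictured one cyclic array of orbitals, and it reasoned that all these bond changes would be coupled. The path should then run in a single stage through one transition state, with no intermediate on the way. The forecaster argued that the ketene group would be relatively high in energy, so the two ends of the step should lie close together and the transition state should sit central. The forecaster thought the methyl groups on C5 and the ethyl group on C6 would stabilise the new double bond. The forecaster reasoned that opening such a ring would be demanding without a carbonyl group, and that the carbonyl oxygen should ease it by taking up electron density as C1-C5 breaks. The alkyl groups on the two ring carbons should count in that estimate too. The forecaster judged the height of the barrier from these points.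

Now leave the drawings and go to the calculation. What follows is electronic energy at B3LYP-D3(BJ)/def2-SVP in the gas phase wherever nothing else is named, with each barrier counted from the minimum at the reactant end of the path. Bond orders are Wiberg bond orders in the IAO basis and charges are IAO charges.

You can now walk along the path from the reactant end, and the one thing to watch is C1-C5, the bond that breaks. Put your finger on it near the start of the stretch in which the bonds change. 4% into the stretch of the path in which the bonds change, the electronic energy at B3LYP-D3(BJ)/def2-SVP in the gas phase stands at 14.7 kcal/mol above the minimum at the reactant end of the path; C1-C5 is 1.66 Å long (bond order 0.83).

What do you look at next? Where does the transition state lie? The transition state comes at 51% of the stretch of the path in which the bonds change. Read the same bond there, its length and its bond order side by side, and set both beside the energy. 51% into the stretch of the path in which the bonds change, the electronic energy at B3LYP-D3(BJ)/def2-SVP in the gas phase stands at 28.6 kcal/mol above the minimum at the reactant end of the path; C1-C5 is 2.10 Å long (bond order 0.40). The point at 51% of that stretch is not the path's end: its energy stands 27.8 kcal/mol above the minimum at the product end of the path. The step has a 0.8 kcal/mol reaction energy in electronic energy between the minima at the two ends of the path at B3LYP-D3(BJ)/def2-SVP in the gas phase.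

How high is the pass that the molecule has to cross? The calculation gives a 28.6 kcal/mol barrier in electronic energy above the minimum at the reactant end of the path at B3LYP-D3(BJ)/def2-SVP in the gas phase. Beside it stands a 31.9 kcal/mol barrier in electronic energy above the minimum at the reactant end of the path at ωB97M-V/def2-TZVP//B3LYP-D3(BJ)/def2-SVP in the gas phase.

Three matters from the drawings remain. On the height, the blind forecast of 31.0 kcal/mol for the barrier in electronic energy above the minimum at the reactant end of the path at B3LYP-D3(BJ)/def2-SVP in the gas phase lies 2.4 kcal/mol over the calculated value. The blind forecast that the transition state would be central holds: judged by how far the bond changes have come, the transition state is central. And the shape of the path? The forecast that the path would run in one stage holds: the path has a single stage.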